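What sits on the reacting atoms? In `C/[CH:4]=[CH:9]/c1cccc(C#N)c1` the carbon pair C4 and C9 carries a methyl group on C4 and a benzene ring on C9, and that ring bears a cyano group in the meta position. In `C[C:2](=[O:8])[O:6][OH:5]` O5 bears H5 and is bonded to O6, while O6 stands on C2, which also carries a methyl group and O8. The step as drawn is `C/[CH:4]=[CH:9]/c1cccc(C#N)c1.C[C:2](=[O:8])[O:6][OH:5]>>C[C@H:4]1[C@H:9](c2cccc(C#N)c2)[O:5]1.C[C:2]([OH:8])=[O:6]`. As drawn, from left to right, this step is an epoxidation of an alkene by a peracid (the Prilezhaev reaction).

What has to change? C4-O5, C9-O5 and H5-O8 form; O5-H5 and O5-O6 break. C4-C9 drops to a single bond. C2-O8 drops to a single bond and O6-C2 rises to a double bond.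

How high should the climb be, judging from these groups alone? The forecaster reasoned that the methyl group and the ring should both help the alkene. It reasoned that the meta cyano group would dampen the help from the ring. The forecaster judged the alkene to be moderately electron-rich. It expected a barrier somewhat below that of a plain monosubstituted alkene. The forecaster assumed that the trans arrangement would add no penalty.

And the energy of the whole step? The forecaster reasoned that a weak oxygen-oxygen bond would be traded for two strong carbon-oxygen bonds. It expected the new H5-O8 to add to the gain. It expected the three-membered ring and the lost conjugation to take back part of it. The balance should stay downhill.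

Before any number, what exactly is being counted? Here unless something else is named, an energy here is an electronic energy at ωB97M-V/def2-TZVP on geometries from B3LYP-D3(BJ)/def2-SVP in the gas phase and a barrier is counted from the separated molecules.

So how high is the saddle point? The calculation gives a barrier that comes to 23.4 kcal/mol above the separated molecules, in electronic energy at ωB97M-V/def2-TZVP//B3LYP-D3(BJ)/def2-SVP in the gas phase. The blind forecast of 15.0 kcal/mol for the barrier in electronic energy above the separated molecules at ωB97M-V/def2-TZVP//B3LYP-D3(BJ)/def2-SVP in the gas phase turned out 8.4 kcal/mol too low.

Is bare electronic energy enough? Zero-point energy is the vibrational energy that a molecule keeps even in its lowest quantum state. With that term the saddle point stands at a barrier that comes to 23.2 kcal/mol above the separated molecules, in electronic energy with zero-point energy at ωB97M-V/def2-TZVP//B3LYP-D3(BJ)/def2-SVP in the gas phase. At B3LYP-D3(BJ)/def2-SVP in the gas phase, electronic energy with zero-point energy in place of electronic energy moves the barrier, counted from the separated molecules, by 0.2 kcal/mol: the two values count as about the same.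

What of enthalpy? Its figure is a barrier that comes to 23.3 kcal/mol above the separated molecules, in enthalpy at ωB97M-V/def2-TZVP//B3LYP-D3(BJ)/def2-SVP in the gas phase.

Free energy needs a closer look. Its harmonic form brings a barrier that comes to 34.7 kcal/mol above the separated molecules, in free energy (harmonic, 1 atm) at ωB97M-V/def2-TZVP//B3LYP-D3(BJ)/def2-SVP in the gas phase. At B3LYP-D3(BJ)/def2-SVP in the gas phase, free energy (harmonic, 1 atm) in place of electronic energy raises the barrier, counted from the separated molecules, by 11.3 kcal/mol.

Does the handling of the low modes matter? That treatment brings a barrier that comes to 36.2 kcal/mol above the separated molecules, in free energy (low modes after Grimme, 1 atm) at ωB97M-V/def2-TZVP//B3LYP-D3(BJ)/def2-SVP in the gas phase.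

And the standard state? The harmonic form then comes to a barrier that comes to 32.8 kcal/mol above the separated molecules, in free energy (harmonic, 1 M) at ωB97M-V/def2-TZVP//B3LYP-D3(BJ)/def2-SVP in the gas phase. The low-mode form comes to a barrier that comes to 34.3 kcal/mol above the separated molecules, in free energy (low modes after Grimme, 1 M) at ωB97M-V/def2-TZVP//B3LYP-D3(BJ)/def2-SVP in the gas phase.

One question remains open: from where is the count taken? The two partners can first form a complex. Counted from the complex of the two partners the barrier in electronic energy at B3LYP-D3(BJ)/def2-SVP in the gas phase is 7.3 kcal/mol higher than counted from the separated molecules. One caution: in a basis of this size each partner borrows the other's basis functions once the two are close, which lowers the complex and the transition state by a few kcal/mol against the separated molecules (basis-set superposition).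

Now back to the energies named at the outset, with the complex as the zero. The climb from that minimum is a barrier that comes to 28.5 kcal/mol above the complex of the two partners, in electronic energy at ωB97M-V/def2-TZVP//B3LYP-D3(BJ)/def2-SVP in the gas phase. The same zero with low modes treated gives a barrier that comes to 28.7 kcal/mol above the complex of the two partners, in free energy (low modes after Grimme, 1 atm) at ωB97M-V/def2-TZVP//B3LYP-D3(BJ)/def2-SVP in the gas phase.

Where does the step lead? The path closes with a -54.6 kcal/mol reaction energy between the minima at the two ends of the path, in electronic energy at ωB97M-V/def2-TZVP//B3LYP-D3(BJ)/def2-SVP in the gas phase. The same two minima also show a -54.3 kcal/mol reaction energy between the minima at the two ends of the path, in electronic energy at B3LYP-D3(BJ)/def2-SVP in the gas phase. The separate molecules show a -50.8 kcal/mol reaction energy between the separate, relaxed molecules of the two sides, in electronic energy at ωB97M-V/def2-TZVP//B3LYP-D3(BJ)/def2-SVP in the gas phase. The blind forecast of -50.0 kcal/mol for the reaction energy in electronic energy between the separate, relaxed molecules of the two sides at ωB97M-V/def2-TZVP//B3LYP-D3(BJ)/def2-SVP in the gas phase turned out 0.8 kcal/mol too high, which counts as a hit.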